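A: In the reactant `CN1[CH2:3][CH:6]=[C:5](c2ccc(Br)cc2)[CH2:4]1`, the ring nitrogen carries a methyl group and has a methylene carbon on each side, C3 and C4.

B: And what stands next to those two carbons?

A: C3 is bonded to C6, which carries one hydrogen. C4 is bonded to C5, which carries a bromophenyl group with the bromine para to the ring bond. C6 and C5 share the one double bond of the five-membered ring.

B: Write out the whole change with its labels.

A: The step is `CN1[CH2:3][CH:6]=[C:5](c2ccc(Br)cc2)[CH2:4]1>>Cn1[cH:3][cH:6][c:5](-c2ccc(Br)cc2)[cH:4]1.[H][H]`.

B: Which hydrogens go, then?

A: H3 comes from C3 and H4 comes from C4, one from each methylene carbon. H3-C3 breaks, C4-H4 breaks, and H3-H4 forms, which gives the hydrogen molecule `[H][H]`. That makes two bonds that break and one that forms.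

B: Those two carbons are not neighbours. What links them?

A: The ring nitrogen stands between them on one side of the ring, and C6 and C5 stand between them on the other.

B: What does the loss of two hydrogens do to the ring carbons?

A: C3-C6 rises to a double bond, C5-C4 rises to a double bond, and C6-C5 drops to a single bond. C3 and C4 each keep one hydrogen, and C6 keeps its own.

B: Does the ring open anywhere?

A: No ring bond breaks. The ring stays five-membered, and the product `Cn1[cH:3][cH:6][c:5](-c2ccc(Br)cc2)[cH:4]1` is a pyrrole with the methyl group still on the nitrogen and the bromophenyl group still on C5.

B: Are there formal charges on either side?

A: None. The reactant and both products are drawn neutral.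

B: Then what does this step cost?

A: Energies are electronic, at B3LYP-D3(BJ)/def2-SVP; the barrier is counted from the minimum at the reactant end of the path; each number in a solvent rests on single points at the gas-phase geometries and is set against the gas phase; 0.5 kcal/mol or less counts as about the same.

A: The calculation gives the step a barrier of 45.7 kcal/mol in the gas phase.

B: In acetonitrile the conductor-like model lowers the barrier by 1.2 kcal/mol and SMD lowers it by 1.0 kcal/mol.

A: In toluene the conductor-like model lowers the barrier by 0.6 kcal/mol and SMD lowers it by 0.3 kcal/mol: the second counts as about the same as in the gas phase.

B: Of the two solvents in the conductor-like model, acetonitrile gives the lower barrier, by 0.6 kcal/mol.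

A: The charges are IAO charges.

A: The named atoms are the ring carbons C3, C4, C5 and C6 and the hydrogens H3 and H4, where H3-C3 and C4-H4 break, H3-H4 forms, C3-C6 and C5-C4 each rise to a double bond, and C6-C5 drops to a single bond.

B: The named atoms bear 0.21 e less charge, whatever its sign, at the transition state than at the reactant end of the path.

A: Of every 100 of the 7,221 steps computed alike whose named atoms bear over 0.10 e less charge, signs aside, at the transition state, acetonitrile in the conductor-like model lowers the barrier in 31, leaves it about the same in 37 and raises it in 32: this step is one of the 31 with the lower barrier; in SMD acetonitrile lowers this step's barrier.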